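`O=[C:5]1[CH2:1][CH:8]=[CH:2][C@H:3](C2CCCC2)[O:7]1>>O=[C:5]=[O:7].C1CCC(/[CH:3]=[CH:2]\[CH:8]=[CH2:1])C1`

`O=C(C(F)(F)F)[C@H:3]1[CH:2]=[CH:8][CH2:1][C:5](=O)[O:7]1>>O=[C:5]=[O:7].O=C(C(F)(F)F)/[CH:3]=[CH:2]\[CH:8]=[CH2:1]`

The pair shown is made of two reactions of a single class: from left to right as drawn, a retro-hetero-Diels-Alder loss of carbon dioxide from a 3,6-dihydro-2-pyranone to a diene each time.

One thing separates the two structures: the cyclopentyl member carries a cyclopentyl ring on C3, and the trifluoroacetyl member carries a trifluoroacetyl group on that carbon. On the left-hand side of each reaction stands one molecule, a six-membered ring with an ester link and a carbon-carbon double bond in it. On the right-hand side stand two molecules, carbon dioxide and an open-chain diene. What happens to the bonds reads the same for both members. Two bonds break, C1-C5 and C3-O7, and that opens the ring. C1-C8 rises to a double bond, and so does C2-C3. C8-C2 drops to a single bond. O7-C5 rises to a double bond, which gives carbon dioxide, built from C5, its carbonyl oxygen and O7. The changed group sits directly on C3, an atom whose bonds change, and it stays there on both sides. On the left-hand side C3 is the ring carbon bonded to O7 and C2. On the right-hand side C3 is one end of the diene, double-bonded to C2, with C1 as the methylene end. The carbon dioxide carries no part of the group.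

One definition serves both members: right-hand side less left-hand side, taken between the separate, relaxed molecules of the two sides; only the level changes; the reaction energies stay electronic and in the gas phase; the structures of reactants and products were optimised once, at B3LYP-D3(BJ)/def2-SVP, and both levels use them; reaction energies are ranked with their signs, the more negative being the lower, and not ranked at 1.0 kcal/mol or less apart.

The cyclopentyl member's reaction energy at B3LYP-D3(BJ)/def2-SVP amounts to 4.9 kcal/mol, the trifluoroacetyl member's to -4.5 kcal/mol; the trifluoroacetyl member's reaction energy is the lower of the two, by 9.4 kcal/mol.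

The reaction energies at ωB97M-V/def2-TZVP are 4.9 kcal/mol (the cyclopentyl member) and -2.9 kcal/mol (the trifluoroacetyl member): the trifluoroacetyl member is lower in reaction energy by 7.8 kcal/mol.

The trifluoroacetyl member's reaction energy less the cyclopentyl member's equals the energy of an exchange on paper, in which the trifluoroacetyl member's reaction runs forwards and the cyclopentyl member's backwards.

As the level changes, the cyclopentyl member's reaction energy shifts by 0.0 kcal/mol, the trifluoroacetyl member's by +1.6 kcal/mol; with its sign, the difference is -9.4 kcal/mol before and -7.8 kcal/mol after the change, 1.6 kcal/mol apart.

The count for this class covers 387 pairs built from 306 reactions: a pair's difference changes by a median of 0.4 kcal/mol, against 1.3 kcal/mol for a reaction energy alone, both as sizes; in eight pairs out of ten the change is 1.2 kcal/mol or less; for the 285 pairs that can be ranked at B3LYP-D3(BJ)/def2-SVP, the ranking at ωB97M-V/def2-TZVP is the same in 254, reversed in none and too close to call in 31; this pair is part of that count.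

Given a further pair from this class, the difference at B3LYP-D3(BJ)/def2-SVP serves as the estimate at ωB97M-V/def2-TZVP, to within 1.2 kcal/mol eight times out of ten; in 254 of the 285 ranked pairs the lower member stays the same; one reaction energy alone shifts by 1.3 kcal/mol in the median, at least double the 0.4 kcal/mol of a difference; whether either level is right in itself, these counts do not say.

For this pair the rule is off by 1.6 kcal/mol, a miss outside the 1.2 kcal/mol that covers eight pairs in ten; the ranking is the same both times: the trifluoroacetyl member lies lower at B3LYP-D3(BJ)/def2-SVP and at ωB97M-V/def2-TZVP.

How often such an estimate holds was counted on some computed cases of the class; for further cases it may hold less often.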